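`C[CH3:1].C[C:2](C)(O)[CH:4]=O`

A methyl group sits next to the reacting carbon C1 of ethane, while a hydroxyl group and two methyl groups sit on the reacting carbon C2 of the aldehyde beside it, whose carbonyl carbon C4 is bonded to C2: `C[CH3:1].C[C:2](C)(O)[CH:4]=O>>C[CH:2](C)O.C[CH2:1][CH:4]=O`. A carbon-carbon bond forms, a carbon-hydrogen bond forms, a carbon-carbon bond breaks and a carbon-hydrogen bond breaks: this pattern the step shares with the other members of its class, steps that start from two molecules, all from a public data set, all recomputed at one level. The sorting looks at the changing bonds and at which of them share an atom, at nothing beyond in the molecules; the members hold up to 10 non-hydrogen atoms.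

Neither starting molecule carries a formal charge, and neither holds a ring as drawn. H1 begins on C1, a carbon that also bears two further hydrogens. C4 begins on C2; it bears one hydrogen and a double bond to oxygen, and C2 is its sole carbon neighbour. The C1-H1 bond breaks, and the C2-C4 bond breaks. The C2-H1 bond forms, and the C4-C1 bond forms. At the saddle point C1, H1, C2 and C4 make up a ring of four atoms, with H1 between C1 and C2 and with C4 between C2 and C1. What is new on the right: C2 bears the former H1 in isopropyl alcohol, and C4 bears the ethyl group, through C1, in propanal.

One level throughout, B3LYP-D3(BJ)/def2-SVP, gas phase, geometries and harmonic frequencies included; in this class two molecules meet at the saddle point; each barrier is taken from the separated molecules. The zero-point energy is the vibrational energy left at absolute zero; the saddle point's share less the starting point's is added to the electronic barrier. This step has an electronic barrier of 79.8 kcal/mol; with zero-point energy it stands at 78.9 kcal/mol: a correction of -0.9 kcal/mol. The class is counted over 85 steps: their median correction is -1.5 kcal/mol, and four in five of them fall between -2.5 kcal/mol and -0.6 kcal/mol; the step told here lies inside that range. A margin of 1.0 kcal/mol around the electronic barrier less 1.5 kcal/mol took in at least four in five of these steps: keep it for a further step. Here: 79.8 kcal/mol less 1.5 kcal/mol leaves 78.3 kcal/mol, against 78.9 kcal/mol computed: 0.6 kcal/mol apart, inside the margin.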